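`Fc1cccc([C:1]#[N+:5][O-:7])c1.C[C:8]1=[CH:9]C1`

The bonds of this reaction change within a ring of five atoms: C1, N5 and O7 of one partner, C8 and C9 of the other. The first partner is `Fc1cccc([C:1]#[N+:5][O-:7])c1`. In it C1 hangs on the fluorinated benzene ring, is drawn with a triple bond to N5, and N5 carries a formal positive charge beside the formal negative charge on O7. The second partner is `C[C:8]1=[CH:9]C1`, a ring of three carbon atoms. Its double bond joins C8, which bears the methyl group, to C9, which bears one hydrogen atom. The whole change is written as `Fc1cccc([C:1]#[N+:5][O-:7])c1.C[C:8]1=[CH:9]C1>>C[C@@:8]12C[C@@H:9]1[O:7][N:5]=[C:1]2c1cccc(F)c1`.

Reading the drawn structures gives the list of events. C1-C8 forms and O7-C9 forms, so the chain of C1, N5 and O7 is tied at both ends to the two carbon atoms of the small ring. C1-N5 drops to a double bond, and C8-C9 drops to a single bond. The product `C[C@@:8]12C[C@@H:9]1[O:7][N:5]=[C:1]2c1cccc(F)c1` keeps the carbocycle of three atoms and shares the edge between C8 and C9 with a new heterocycle of five atoms. The methyl group stays on C8, next to the carbon atom that carries the aryl group.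

The drawings leave several things open. Where do the atoms stand, and what is the energy, at the start of the stretch in which the bonds change? Where on that stretch does the transition state lie, and how high is it? Does the path run through one stage or through several? How far along is each of the two new bonds when it reaches its midpoint? And what remains to be done at the product end?

Two conventions are needed for the answers. For the energies, what follows is electronic energy at B3LYP-D3(BJ)/def2-SVP in the gas phase wherever nothing else is named, with each barrier counted from the complex of the two partners. For the bonds, the bond orders are of Wiberg's kind, in the IAO basis and the charges are IAO charges.

The place to begin is the reactant end, and the things to look at are the two gaps that must close, from C1 to C8 and from O7 to C9. In the calculation, at 2% of the stretch of the path in which the bonds change the electronic energy at B3LYP-D3(BJ)/def2-SVP in the gas phase is 8.9 kcal/mol above the complex of the two partners, with C1-C8 at 2.58 Å (bond order 0.06), O7-C9 at 2.55 Å (0.06).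

Next comes the top of the profile. On its position, the transition state comes at 24% of the stretch of the path in which the bonds change. In terms of bonding, judged by how far the bond changes have come, the transition state is early. The height of this point is a 13.2 kcal/mol barrier in electronic energy above the complex of the two partners at B3LYP-D3(BJ)/def2-SVP in the gas phase. A single-point energy on the same geometry yields a 15.7 kcal/mol barrier in electronic energy above the complex of the two partners at ωB97M-V/def2-TZVP//B3LYP-D3(BJ)/def2-SVP in the gas phase.

The question of stages follows. According to the computed bond orders, along the path the bonds change in one stage. Each new bond has its own midpoint. For the carbon-carbon bond, C1-C8 is half changed at 43% of the stretch of the path in which the bonds change. For the carbon-oxygen bond, O7-C9 is half changed at 51% of that stretch.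

What is left is the product end of the stretch, where the same two distances are to be read again, now as bonds of the closed heterocycle. There the optimised path shows that at 99% of the stretch of the path in which the bonds change the electronic energy at B3LYP-D3(BJ)/def2-SVP in the gas phase is 51.0 kcal/mol below the complex of the two partners, with C1-C8 at 1.55 Å (bond order 0.97), O7-C9 at 1.55 Å (0.89).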